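In the step `C[C:4](C)=[S+:1][O-:9].CC(C)(C)[C:7]#[C:2]C>>CC(C)(C)[C:7]1=[C:2](C)[C:4](C)(C)[S:1][O:9]1`, two methyl groups sit on C4, the carbon drawn with a double bond to S1, and S1 carries O9, with a formal positive charge on sulfur and a formal negative charge on oxygen. The chain C4, S1, O9 therefore has a carbon at one end and an oxygen at the other. The second partner is an unsymmetrical alkyne. C7 bears a tert-butyl group, attached through a quaternary carbon with three methyl groups of its own, and C2 bears a single methyl group. The triple bond joins these two carbons, and neither of them carries a hydrogen. C4 carries none either.

The chain can add across the alkyne in two orientations, and the drawn reaction is one of them. C4 bonds to C2, the carbon with the methyl group, and O9 bonds to C7, the carbon with the tert-butyl group. Both ends of the chain are thus tied to the alkyne, so a ring closes. The product is a five-membered ring running O9, S1, C4, C2, C7 and back to O9, and it bears no formal charges. In that ring C4 holds its two methyl groups, with single bonds to S1 and C2. C7 holds the tert-butyl group and O9, and a double bond joins it to C2, which keeps its methyl group. C4-C2 and O9-C7 form in the same step. At the saddle point the reacting atoms form a ring of five atoms.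

How high does the calculation place that saddle point?

Energies are electronic, at B3LYP-D3(BJ)/def2-SVP; the barrier is counted from the complex of the two partners; each number in a solvent rests on single points at the gas-phase geometries and is set against the gas phase; 0.5 kcal/mol or less counts as about the same. For this step the calculation gives a barrier of 23.2 kcal/mol in the gas phase. With the conductor-like model, acetonitrile raises the barrier by 2.0 kcal/mol; toluene raises it by 1.1 kcal/mol. With SMD, acetonitrile raises the barrier by 2.1 kcal/mol; toluene raises it by 1.1 kcal/mol. For each solvent the two continuum models, the conductor-like one and SMD, give barriers within 0.5 kcal/mol of each other. The charges are IAO charges. The labelled atoms are C4, S1 and O9 of the sulfur partner and C2 and C7 of the alkyne: C4-C2 and O9-C7 form, C4-S1 drops to a single bond, C2-C7 is drawn triple in the reactant and double in the product, and S1-O9 is drawn single on both sides. The labelled atoms bear 0.38 e less charge, whatever its sign, at the transition state than at the reactant end of the path. In every 100 steps computed alike whose labelled atoms bear over 0.10 e less charge, signs aside, at the transition state, acetonitrile in the conductor-like model lowers the barrier in 31, raises it in 34 and leaves it about the same in 35: this step belongs to the 34 with the higher barrier; in SMD acetonitrile raises this step's barrier. A basis as small as def2-SVP describes oxidised sulfur poorly. With the geometries unchanged, a better level, ωB97M-V/def2-TZVP, gives this step a gas-phase barrier of 30.3 kcal/mol.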